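This case begins at the reactant end of the path, with the open chain `O=[C:5]=[CH:8]/[CH:7]=[CH:6]\[CH:4]=[CH:9]/c1ccccn1`. C5 carries the oxygen and is doubly bonded to C8: this is the ketene unit. From C8 the chain runs on through C7, C6 and C4 to C9, with double bonds at C7-C6 and C4-C9 and single bonds at C8-C7 and C6-C4. C9 bears the pyridine ring, attached through the ring carbon next to the nitrogen. The two ends of the chain, C5 and C9, share no bond in this structure.

The step as drawn is `O=[C:5]=[CH:8]/[CH:7]=[CH:6]\[CH:4]=[CH:9]/c1ccccn1>>O=[C:5]1[CH:8]=[CH:7][CH:6]=[CH:4][C@H:9]1c1ccccn1`.

The step drawn here, read from left to right, is a six-electron ring closure of a dienylketene to a cyclohexa-2,4-dienone.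

Reading the two structures side by side, one bond forms, C5-C9, and none breaks. The product carries a six-membered carbocycle with a ketone carbonyl, and the pyridine ring stays on it as a substituent. C9 ends up as a ring carbon with one hydrogen. In the drawing, C5-C8 drops to a single bond, C7-C6 drops to a single bond and C4-C9 drops to a single bond, while C8-C7 rises to a double bond and C6-C4 rises to a double bond.

What the drawing leaves open is the height of the path and the place of its saddle point. For the energies, barriers are counted from the minimum at the reactant end of the path; unless something else is named they are given in electronic energy, in the gas phase, at B3LYP-D3(BJ)/def2-SVP. For the bonds, the bond orders are of Wiberg's kind, in the IAO basis.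

The atoms to watch along the path are C5 and C9. At 4% of the stretch of the path in which the bonds change the electronic energy at B3LYP-D3(BJ)/def2-SVP in the gas phase is 6.7 kcal/mol above the minimum at the reactant end of the path, with C5-C9 at 2.59 Å (bond order 0.07).

Where does the transition state lie? The transition state comes at 34% of the stretch of the path in which the bonds change.

How high does the path reach there? The climb comes out as a barrier in electronic energy above the minimum at the reactant end of the path at B3LYP-D3(BJ)/def2-SVP in the gas phase that comes to 11.2 kcal/mol. Beside it stands a barrier in electronic energy above the minimum at the reactant end of the path at ωB97M-V/def2-TZVP//B3LYP-D3(BJ)/def2-SVP in the gas phase that comes to 14.0 kcal/mol.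

How far has the bond change come at that saddle point? Judged by how far the bond change has come at the transition state, 27% (under 40% early, over 60% late), the transition state is early; the per cent of the stretch says where it lies on the way, which is another measure.

At what place on the stretch does the new bond C5-C9 reach the midpoint of its change? C5-C9 is half changed at 51% of the stretch of the path in which the bonds change.

As for the form of the profile, the path has a single stage.

The bond to look at now is again C5-C9, the one that closes the ring. At 73% of the stretch of the path in which the bonds change the electronic energy at B3LYP-D3(BJ)/def2-SVP in the gas phase is 3.8 kcal/mol below the minimum at the reactant end of the path, with C5-C9 at 1.87 Å (bond order 0.71).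

The point at 73% of that stretch is not the path's end: its energy stands 21.5 kcal/mol above the minimum at the product end of the path. For the whole step the calculation finds a reaction energy in electronic energy between the minima at the two ends of the path at B3LYP-D3(BJ)/def2-SVP in the gas phase that comes to -25.3 kcal/mol.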